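What the forecaster could see was the pair of drawn structures, the list of bonds that change, and the question put to it; what it could not see was any energy, length or bond order. The reactant `C[CH2:9]/[C:8](C)=C\[N:2]=[O:5]` is a neutral molecule in which a nitroso group is attached to a carbon-carbon double bond, and C8, the far carbon of that double bond, bears a methyl and an ethyl group. In the product `C/[C-]=C\[N+](=O)CC` the ethyl group is attached to nitrogen. The labelled reaction reads `C/[C:8](=C/[N:2]=[O:5])[CH2:9]C>>C/[C-:8]=C\[N+:2](=[O:5])[CH2:9]C`. C9 is the methylene carbon of the ethyl group: C9-C8 breaks and C9-N2 forms, and as drawn the product carries a formal positive charge on N2 and a formal negative charge on C8.

The forecaster reasoned that a saturated migrating carbon would have to bridge both ends of the three-atom unit at once. It reasoned that C9 has neither a lone pair nor a pi orbital to assist such a move. The barrier was therefore expected to exceed what hydrogen shifts or allowed pericyclic steps cost. The methyl group on C8 and the choice of ethyl as the migrating group were expected to count for little against that intrinsic cost. The forecaster judged that the charge-separated product should lie above the neutral reactant in energy, so the transition state should look like the product. The old bond to C8 was expected to be stretched a good way, and the new bond to N2 was expected to be somewhat the shorter of the two contacts.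

The geometry of the saddle point comes first. In the optimised structure, C9 has left a C9-C8 distance of 1.51 Å at the reactant end of the path for a C9-C8 distance of 2.28 Å at the transition state. On that breaking bond, the forecast of 2.10 Å for C9-C8 was 0.18 Å too short. Towards nitrogen the saddle point shows a C9-N2 distance of 1.94 Å, to be set beside a C9-N2 distance of 1.48 Å at the product end of the path. The blind forecast of 2.02 Å for C9-N2 at the transition state was 0.08 Å too long, which counts as a hit.

How far the bonds have come is a matter of bond orders, and here the bond orders are of Wiberg's kind, in the IAO basis and the charges are IAO charges. The calculation assigns a C9-C8 bond order of 0.30 at the transition state and a C9-N2 bond order of 0.51. Expressed as progress, on average the two forming and breaking bonds stand at 62% of their change in bond order. Regarding the place of the saddle point along the path, the blind forecast that the transition state would be late holds: the transition state is late. As for the course of the path itself, the path has a single stage.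

The energies remain, and for them a convention is needed: energies are given in electronic energy at B3LYP-D3(BJ)/def2-SVP in the gas phase, unless something else is named, and a barrier is counted from the minimum at the reactant end of the path. Between its two ends the path spans a 61.7 kcal/mol reaction energy in electronic energy between the minima at the two ends of the path at B3LYP-D3(BJ)/def2-SVP in the gas phase. Single points on the same structures yield a barrier in electronic energy above the minimum at the reactant end of the path at M06-2X/def2-TZVP//B3LYP-D3(BJ)/def2-SVP in the gas phase that comes to 91.3 kcal/mol. A second functional returns a barrier in electronic energy above the minimum at the reactant end of the path at ωB97M-V/def2-TZVP//B3LYP-D3(BJ)/def2-SVP in the gas phase that comes to 91.8 kcal/mol. The level of the geometries itself has a barrier in electronic energy above the minimum at the reactant end of the path at B3LYP-D3(BJ)/def2-SVP in the gas phase that comes to 86.6 kcal/mol. For the height of this climb, the blind forecast of 55.0 kcal/mol for the barrier in electronic energy above the minimum at the reactant end of the path at B3LYP-D3(BJ)/def2-SVP in the gas phase was 31.6 kcal/mol too low. With the geometries unchanged, a better level, ωB97M-V/def2-TZVP, gives this step a reaction energy of +71.1 kcal/mol.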